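`O=C[CH:5]=[CH2:2].C[C:9](=[O:7])[O:4][OH:1]`

Which bonds have to be made and broken, among the named atoms C2, C5, O1, O4, O7, C9 and H1, in `O=C[CH:5]=[CH2:2].C[C:9](=[O:7])[O:4][OH:1]>>O=C[C@@H:5]1[CH2:2][O:1]1.C[C:9]([OH:7])=[O:4]`?

The step drawn here, read from left to right, is an epoxidation of an alkene by a peracid (the Prilezhaev reaction).

What are the two molecules? The alkene is a chain of three carbons that ends in an aldehyde. C2 is a methylene end with two hydrogens, joined by a double bond to C5, and C5 carries one hydrogen and the formyl group. The peracid is peracetic acid. C9 carries a methyl group, a doubly bonded O7 and a singly bonded O4; O4 is joined to O1, and O1 carries H1.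

Which new bonds does O1 make? O1 is the atom that passes from the peracid to the alkene. C2-O1 forms, C5-O1 forms, and C2-C5 drops to a single bond.

Which bonds does O1 lose? O1-O4 breaks, and O1-H1 breaks as well. H1 stays on the peracid side of the reaction and moves to the other oxygen on C9: H1-O7 forms.

What happens between C9 and its two oxygens? O4-C9 rises to a double bond, and C9-O7 drops to a single bond. The two oxygens on C9 trade roles.

Which groups stand outside all of this? The formyl group on C5 and the methyl group on C9 keep every bond they have.

What is new in the products? On the alkene side there is a three-membered ring of C2, C5 and O1, an epoxide, and C5 is now a stereocentre that bears the formyl group. On the other side stands acetic acid.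

B3LYP-D3(BJ)/def2-SVP for energies, geometries and harmonic frequencies alike, ideal gases at 298.15 K and 1 atm each; in this class two molecules meet at the saddle point, and barriers count from the separated molecules. From electronic to Gibbs free energy a barrier adds three changes: zero-point energy, thermal enthalpy, and entropy times minus the temperature. The barrier goes from 16.7 kcal/mol in electronic energy to 27.7 kcal/mol in free energy: by +11.0 kcal/mol. The entropy term alone comes to +11.2 kcal/mol: at the saddle point two molecules move as one unit, and free motion has turned into vibration. In the 177 reactions counted for this class the median correction is +10.8 kcal/mol, four in five from +10.2 kcal/mol to +11.8 kcal/mol; here it lies inside that range. A margin of 1.0 kcal/mol around the electronic barrier plus 10.8 kcal/mol took in at least four in five of these reactions: keep it for a further reaction. 16.7 kcal/mol plus 10.8 kcal/mol makes 27.5 kcal/mol; computed: 27.7 kcal/mol; the gap, 0.2 kcal/mol, lies inside the margin. B3LYP-D3(BJ)/def2-SVP puts this step's electronic barrier too low. On the same geometries ωB97M-V/def2-TZVP gives this step an electronic barrier of 29.4 kcal/mol, though it may overshoot there.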